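What sits on the atoms that react? The reactant is `C[n:3]1[n:6][n:8][c:7](-c2ccccc2Br)[n:9]1`. Its ring has five members, four nitrogens and one carbon. N3 carries the methyl group. C7 carries a phenyl ring with bromine on the carbon next to the point of attachment. N6, N8 and N9 carry no group at all. Around the ring, N3 is bonded to N6 and N9, C7 is bonded to N8 and N9, and N6 is bonded to N8.

What does the step make of this ring? The reaction as drawn is `C[n:3]1[n:6][n:8][c:7](-c2ccccc2Br)[n:9]1>>C[N-:3][N+:9]#[C:7]c1ccccc1Br.[N:6]#[N:8]`. Two bonds break, C7-N8 and N3-N6. N6-N8 stands as the triple bond of `N#N`, which departs as a separate molecule.

What remains of the ring? The other product is the open chain `C[N-:3][N+:9]#[C:7]c1ccccc1Br`. It runs from the methyl group through N3 and N9 to C7, and the bromophenyl ring stays on C7. N3 and N9 stay joined. N3 bears a formal negative charge and N9 a formal positive charge. C7-N9 is drawn as a triple bond in this chain. The two drawn charges cancel, so the fragment is neutral overall.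

Where do the two breaking bonds lie relative to each other? Each joins one nitrogen of the departing pair to the rest of the ring: C7-N8 on one side and N3-N6 on the other. Cutting both frees that pair and leaves N3, N9 and C7 as a chain with N9 in the middle. The methyl group and the bromophenyl ring hold none of the bonds that change.

How high is the path over this saddle point?

Each number in a solvent rests on single points at the gas-phase geometries, in electronic energy at B3LYP-D3(BJ)/def2-SVP, and is set against the gas phase; the barrier is counted from the minimum at the reactant end of the path; up to 0.5 kcal/mol counts as about the same. The calculation finds a barrier of 41.6 kcal/mol in the gas phase for the opening of this ring. With the conductor-like model, acetonitrile raises the barrier by 3.3 kcal/mol; toluene raises it by 1.8 kcal/mol. With SMD, acetonitrile raises the barrier by 4.3 kcal/mol; toluene raises it by 2.6 kcal/mol. For acetonitrile SMD leaves the barrier 1.0 kcal/mol above the conductor-like model's, the larger of the two gaps between the models.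

Where on the ring do the changing bonds sit?

Charges are IAO charges. The labelled atoms are the ring atoms N3, N6, N8, C7 and N9 of `C[n:3]1[n:6][n:8][c:7](-c2ccccc2Br)[n:9]1`: C7-N8 and N3-N6 break, and C7-N9 and N6-N8 stand as triple bonds in the products. Signs aside, the labelled atoms bear 0.49 e less charge at the transition state than at the reactant end of the path. Take 100 steps computed alike whose labelled atoms bear over 0.10 e less charge, signs aside, at the transition state: acetonitrile in the conductor-like model lowers the barrier in 31 of them, leaves it about the same in 35 and raises it in 34; this step is among the 34 with the higher barrier; in SMD acetonitrile raises this step's barrier.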